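The step as drawn is `CO[C:2](C[CH:1](C)[CH2:4][OH:8])=[O:7]>>CO[C:2]1([OH:7])C[CH:1]1C.[O:8]=[CH2:4]`. Sorted by what happens to the bonds, this step stands with steps that start from one molecule, from two public data sets, recomputed alike, in which likewise a carbon-carbon bond forms, a hydrogen-oxygen bond forms, a carbon-carbon bond breaks, a hydrogen-oxygen bond breaks, a carbon-oxygen single bond becomes a double bond and a carbon-oxygen double bond becomes a single bond. Of a structure only the changing bonds, and which of them have an atom in common, decide on membership; 10 non-hydrogen atoms is the largest member's size. The reactant is an open chain with a methyl ester at one end and a primary alcohol at the other. C2 is the ester carbon: it carries the methoxy group and the double-bonded O7, and a single methylene joins it to C1. C1 is the branch point, with a methyl group and one hydrogen on it, and it also holds C4. C4 is the methylene of the alcohol, and its oxygen O8 bears H8. Across the step, H8 passes from the alcohol oxygen to the carbonyl oxygen: O8-H8 breaks and O7-H8 forms. In the same step C1-C4 breaks and C1-C2 forms, C4-O8 rises to a double bond and C2-O7 drops to a single bond. At the transition state C1, C2, O7, H8, O8 and C4 make up a ring of six atoms. One product holds a new three-membered carbon ring of C1, C2 and the methylene, with the methoxy group and the new hydroxyl group on C2 and the methyl group on C1. The other product is formaldehyde, built from C4 and O8. Gas phase, electronic energies, barriers from the minimum at the reactant end of the path; the geometries come from B3LYP-D3(BJ)/def2-SVP. This step's barrier reads 74.4 kcal/mol at B3LYP/def2-SVP and 73.1 kcal/mol at B3LYP-D3(BJ)/def2-SVP, a move by -1.3 kcal/mol. The class's own record, 178 steps computed alike: a median move of -0.9 kcal/mol, eight of ten from -1.9 kcal/mol to 0.0 kcal/mol: this step lies inside that span. The class moves by -0.9 kcal/mol in the median, by less than its allowance; on a single step the median may help or not; what carries over to a next step computed alike is the barrier at B3LYP/def2-SVP plus the class's median, with an allowance of 1.0 kcal/mol, as an estimate of the barrier at B3LYP-D3(BJ)/def2-SVP: eight of ten or more of the counted steps lay inside. Taken as it is, this step's barrier at B3LYP/def2-SVP misses the one at B3LYP-D3(BJ)/def2-SVP by 1.3 kcal/mol; adding the median gives 73.5 kcal/mol and leaves 0.4 kcal/mol: within the allowance. This step is itself among the 178 steps counted.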